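Let us start with what is drawn. The diene `[CH2:5]=[CH:9][C:3](=[CH2:8])C` carries a methyl group on C3, an inner carbon, and its two ends, C5 and C8, are plain methylene carbons. Its partner `C/[CH:1]=[CH:7]/[N+](=O)[O-]` has a methyl group on C1 and a nitro group on C7, on opposite sides of the C1-C7 double bond. The product `C[C:3]1=[CH:9][CH2:5][C@H:1](C)[C@@H:7]([N+](=O)[O-])[CH2:8]1` is a cyclohexene, a ring of six carbons, with the nitro carbon C7 joined to C8, the methylene end next to the methyl-bearing C3.

So we can write down the bookkeeping. C5-C1 forms and C8-C7 forms. C5-C9, C3-C8 and C1-C7 each drop to a single bond, and C9-C3 rises to a double bond. At the saddle point the reacting atoms form a ring of six atoms, and the approach we have is the exo one.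

Now the question we care about today: how high is this saddle point above the two molecules, and how does that number depend on the level we name with it? Before any energy goes on the board, the convention: what follows is electronic energy at B3LYP-D3(BJ)/def2-SVP in the gas phase wherever nothing else is named, with each barrier counted from the separated molecules. All other levels are single points on the structures optimised there.

For the step at the geometry's own level we have an 11.5 kcal/mol barrier in electronic energy above the separated molecules at B3LYP-D3(BJ)/def2-SVP in the gas phase. The other side of the step comes out with a reaction energy of -48.7 kcal/mol in electronic energy between the separate, relaxed molecules of the two sides at B3LYP-D3(BJ)/def2-SVP in the gas phase.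

We keep the basis set and change the functional. The calculation yields a 9.7 kcal/mol barrier in electronic energy above the separated molecules at PBE0-D3(BJ)/def2-SVP//B3LYP-D3(BJ)/def2-SVP in the gas phase. As a shift, going from B3LYP-D3(BJ)/def2-SVP to PBE0-D3(BJ)/def2-SVP//B3LYP-D3(BJ)/def2-SVP, in electronic energy in the gas phase, lowers the barrier, counted from the separated molecules, by 1.8 kcal/mol. Next on the board, going from B3LYP-D3(BJ)/def2-SVP to ωB97X-D/def2-SVP//B3LYP-D3(BJ)/def2-SVP, in electronic energy in the gas phase, raises the barrier, counted from the separated molecules, by 4.0 kcal/mol.

Then the two levels with the other basis set. Here we find a 17.4 kcal/mol barrier in electronic energy above the separated molecules at M06-2X/def2-TZVP//B3LYP-D3(BJ)/def2-SVP in the gas phase. Set against our starting number, going from B3LYP-D3(BJ)/def2-SVP to M06-2X/def2-TZVP//B3LYP-D3(BJ)/def2-SVP, in electronic energy in the gas phase, raises the barrier, counted from the separated molecules, by 5.8 kcal/mol. What does the product side look like here? We write down a reaction energy of -47.8 kcal/mol in electronic energy between the separate, relaxed molecules of the two sides at M06-2X/def2-TZVP//B3LYP-D3(BJ)/def2-SVP in the gas phase.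

One level remains, and it returns an 18.6 kcal/mol barrier in electronic energy above the separated molecules at ωB97M-V/def2-TZVP//B3LYP-D3(BJ)/def2-SVP in the gas phase. Written as a shift, going from B3LYP-D3(BJ)/def2-SVP to ωB97M-V/def2-TZVP//B3LYP-D3(BJ)/def2-SVP, in electronic energy in the gas phase, raises the barrier, counted from the separated molecules, by 7.1 kcal/mol.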